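How far along its path does the saddle point of this step lie, and where does that place it among the others of its kind?

Good question, so let us take it slowly and begin with the groups that sit on and next to the reacting atoms as drawn. The alkene is benzyl acrylate, `O=C(OCc1ccccc1)[CH:1]=[CH2:6]`. Its C1 carries one hydrogen and the carbonyl carbon of the ester group, and the single-bonded oxygen of that ester holds the benzyl group. The other alkene carbon, C6, is a methylene end: it bears two hydrogens and no substituent. The partner is nitrous oxide, `[N-:4]=[N+:3]=[O:2]`, a chain of three atoms with no substituent anywhere. O2 stands at one end, N3 stands in the middle with a formal positive charge, and N4 stands at the other end with a formal negative charge.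

Now put the two molecules side by side and read across the arrow: `[N-:4]=[N+:3]=[O:2].O=C(OCc1ccccc1)[CH:1]=[CH2:6]>>O=C(OCc1ccccc1)[C@@H:1]1[O:2][N:3]=[N:4][CH2:6]1`. The step drawn here, read from left to right, is a 1,3-dipolar cycloaddition of nitrous oxide to an alkene.

Let us go through it bond by bond. O2-C1 forms, so the end oxygen of the chain meets the alkene carbon that bears the ester group. N4-C6 forms, so the end nitrogen meets the methylene carbon. Those are the two new bonds. C1-C6 drops to a single bond, and O2-N3 drops to a single bond. N4-N3 is drawn as a double bond on both sides of the arrow. No bond breaks in this step, so every atom of both partners ends up in the one product, `O=C(OCc1ccccc1)[C@H]1CN=NO1`.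

Walk around that product and you pass C1, O2, N3, N4 and C6, then return to C1. The formal charges on N3 and N4 are gone as drawn. C1 now holds its hydrogen, the ester group, O2 and C6, and it is a stereocentre with the configuration drawn. C6 is still a methylene carbon, now bonded to N4 and C1. The ester and benzyl groups carry none of the changing bonds. At the saddle point the reacting atoms form a ring of five atoms, and the ester carbonyl group is s-cis to the reacting C1-C6 double bond.

Counted from the complex of the two partners, the energies are electronic, at B3LYP-D3(BJ)/def2-SVP in the gas phase; how far a bond has come is measured by the share made of its change in Wiberg bond order from end to end of the path. 27.8 kcal/mol is the barrier, +0.7 kcal/mol the reaction energy. At the saddle point O2-C1 measures 2.11 Å (bond order 0.32) and N4-C6 measures 1.92 Å (bond order 0.50). 42%: so far, on the mean, the two forming bonds have come at the saddle point; over 71 steps of the class, computed alike, the median is 42%, and the middle eight tenths run from 39% to 46%: this step lies inside that span. Up to a reaction energy of +0.9 kcal/mol, their median, these steps make up the half with the lower reaction energies, with saddle points at a median of 40%; the other half at 44%: in this class the bonds have come less far at the saddle points of the steps with the lower reaction energies; this step is of the half with the lower reaction energies. The 87 classes computed alike, cut in three by their median reaction energies: in the most downhill third (-107.9 kcal/mol to -31.5 kcal/mol) the classes' saddle points lie at a median of 27%, in the middle third at 39%, in the third at the uphill end (-9.5 kcal/mol to +39.7 kcal/mol) at 51%; this step's class, at +0.9 kcal/mol, is of the last third; for related steps textbooks know this direction, the more downhill the earlier the saddle point, as the Hammond postulate. On the same geometries ωB97M-V/def2-TZVP gives this step a reaction energy of -5.2 kcal/mol. Whether the step is uphill or downhill therefore depends on the level. ωB97M-V/def2-TZVP also gives this step a barrier of 31.8 kcal/mol. At ωB97M-V/def2-TZVP the median reaction energy for this step's class would be about -5 kcal/mol in place of +0.9 kcal/mol, so over half of the steps counted for it are downhill, not uphill.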